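The bonds to account for are those of `CC[CH:1]=[N+:7]=[N-:9].CCC[C:2]#[N:5]>>CCC[C:2]1=[N:5][N:9]=[N:7][C@H:1]1CC`. C1-C2 forms and N9-N5 forms. C1-N7 drops to a single bond. C2-N5, a triple bond in the cyano group of `CCC[C:2]#[N:5]`, stands as a double bond in `CCC[C:2]1=[N:5][N:9]=[N:7][C@H:1]1CC`. The diazo unit of `CC[CH:1]=[N+:7]=[N-:9]` runs from C1 through N7 to N9, and the cyano group offers C2 and N5. Joining the two ends of that unit to those two atoms closes a ring of five atoms: C1, C2, N5, N9 and N7.

The step drawn here, read from left to right, is a 1,3-dipolar cycloaddition of a diazo compound to a cyano group.

What has to be known before anyone quotes a barrier for this? One saddle point can carry several numbers, all correct, so the first demand is to say which number is meant. Does the height depend on what supplies the energy? And where does the path end once the ring stands?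

The convention comes first: energies are given in electronic energy at ωB97M-V/def2-TZVP//B3LYP-D3(BJ)/def2-SVP in the gas phase and a barrier is counted from the separated molecules, unless something else is named.

For the saddle point between these two molecules and the ring, the calculation finds a barrier that comes to 20.5 kcal/mol above the separated molecules, in electronic energy at ωB97M-V/def2-TZVP//B3LYP-D3(BJ)/def2-SVP in the gas phase.

That is one number, and a sceptic asks for its neighbours. What happens if the geometries stay untouched and only the energy is taken anew? Side by side, with the saddle point and the minima on both sides kept as optimised at B3LYP-D3(BJ)/def2-SVP, the barrier in electronic energy above the separated molecules in the gas phase comes to 17.0 kcal/mol at B3LYP-D3(BJ)/def2-SVP, 20.1 kcal/mol at ωB97X-D/6-311+G(d,p), 19.5 kcal/mol at ωB97X-D/def2-SVP and 20.5 kcal/mol at ωB97M-V/def2-TZVP.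

How far does each of the two other evaluations stand from the one that supplied the geometries? For the first of them, in electronic energy in the gas phase, the change from B3LYP-D3(BJ)/def2-SVP to ωB97X-D/6-311+G(d,p)//B3LYP-D3(BJ)/def2-SVP raises the barrier, counted from the separated molecules, by 3.1 kcal/mol. For the second, in electronic energy in the gas phase, the change from B3LYP-D3(BJ)/def2-SVP to ωB97X-D/def2-SVP//B3LYP-D3(BJ)/def2-SVP raises the barrier, counted from the separated molecules, by 2.5 kcal/mol.

One question remains: where does the step lead once the ring has closed?

The step has a reaction energy that comes to -6.2 kcal/mol between the minima at the two ends of the path, in electronic energy at B3LYP-D3(BJ)/def2-SVP in the gas phase.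

The step also has a reaction energy that comes to -11.6 kcal/mol between the minima at the two ends of the path, in electronic energy at ωB97M-V/def2-TZVP//B3LYP-D3(BJ)/def2-SVP in the gas phase.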